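`C1COC(C[C:9]#[CH:1])O1.C[S:7][OH:5]`

The case discussed here joins a terminal alkyne to a sulfenic acid. On the alkyne, C1 is the end carbon of the triple bond and carries a single hydrogen atom. C9, the inner carbon of that triple bond, carries a methylene group. That methylene group is attached to a carbon atom of a five-membered ring, and this ring carbon is bonded to both ring oxygen atoms. On the partner, S7 carries a methyl group and is bonded to O5, and O5 carries H5.

The reaction as drawn is `C1COC(C[C:9]#[CH:1])O1.C[S:7][OH:5]>>C[S@:7]([C:9](CC1OCCO1)=[CH2:1])=[O:5]`.

As drawn, from left to right, this step is a syn addition of a sulfenic acid to an alkyne over five centres, giving the vinyl sulfoxide.

The drawn structures fix what must change. Two bonds form, C1-H5 and C9-S7, and one breaks, O5-H5. On the right-hand side C1 is a methylene end that carries the former H5 and its original hydrogen. C9 holds S7 and the original methylene group, and C1 and C9 are joined by a double bond where the left-hand side has a triple bond. S7 retains its methyl group and is drawn with a double bond to O5. What the structures leave open is how the three bonds share the path and where along it the energy reaches its maximum.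

Two conventions apply from here on. Throughout, unless something else is named, an energy here is an electronic energy at B3LYP-D3(BJ)/def2-SVP in the gas phase and a barrier is counted from the complex of the two partners. Bond orders are Wiberg bond orders in the IAO basis and charges are IAO charges.

The atoms to look at are H5, C1 and O5, and then S7 and C9. In the calculation, once 3% of the stretch of the path in which the bonds change lies behind, the electronic energy at B3LYP-D3(BJ)/def2-SVP in the gas phase has come to 7.4 kcal/mol above the complex of the two partners; C1-H5 measures 1.92 Å (bond order 0.07), C9-S7 measures 2.82 Å (0.07), O5-H5 measures 0.99 Å (0.80).

Where does the transition state lie on this stretch? The transition state is reached at 50% of the stretch of the path in which the bonds change. How high does it stand? The climb comes out as a 15.4 kcal/mol barrier in electronic energy above the complex of the two partners at B3LYP-D3(BJ)/def2-SVP in the gas phase. Beside it stands a 19.1 kcal/mol barrier in electronic energy above the complex of the two partners at ωB97M-V/def2-TZVP//B3LYP-D3(BJ)/def2-SVP in the gas phase.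

How far have the forming and breaking bonds moved at that saddle point? At the transition state the three forming and breaking bonds stand, on average, at 38% of their change in bond order; under 40% counts as early and over 60% as late, so it is early; the per cent of the stretch measures something else, the place on the way.

Do O5-H5 and C1-H5 change together, or one after the other? Along the path O5-H5 and C1-H5 change together. And where on the stretch does each of the three bonds reach the midpoint of its change? C1-H5 is half changed at 54% of the stretch of the path in which the bonds change, O5-H5 is half changed at 54% of that stretch, and C9-S7 is half changed at 53% of that stretch. The path has a single stage.

Turning again to H5, C1 and O5, once 75% of the stretch of the path in which the bonds change lies behind, the electronic energy at B3LYP-D3(BJ)/def2-SVP in the gas phase has come to 0.5 kcal/mol above the complex of the two partners; C1-H5 measures 1.12 Å (bond order 0.81), C9-S7 measures 2.22 Å (0.64), O5-H5 measures 1.69 Å (0.11).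

The path goes on beyond the point at 75% of that stretch: the energy there is still 17.9 kcal/mol above the minimum at the product end of the path. The calculation gives a reaction energy that comes to -17.4 kcal/mol in electronic energy between the minima at the two ends of the path at B3LYP-D3(BJ)/def2-SVP in the gas phase.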